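The forecaster had the drawn structures, the list of bonds that change, and the method to be used; it had no energy, no length and no bond order from the calculation itself. The starting material is `C=[CH:5][N:9]=[C:4]=[O:2]` and the product is `C=[CH:5][O:2][C:4]#[N:9]`. Read off the drawings, the vinyl carbon C5 leaves nitrogen and ends up on oxygen. The C5-N9 bond breaks and the C5-O2 bond forms. The carbon C4 stays joined to both N9 and O2 throughout. At the saddle point the four reacting atoms make a ring of four atoms.

From that picture the forecaster reasoned that C5 would have to bridge nitrogen and oxygen at once. It reasoned that the straight chain of nitrogen, carbon and oxygen would have to bend sharply to bring both ends near the migrating carbon. The forecaster thought that the cumulated unit would give up its good bonding on the way. It thought the vinyl group would be of small help to the migrating carbon, and it expected a vinyl carbon to migrate less willingly than an alkyl one. The forecaster therefore expected a very demanding climb. The forecaster judged that the isocyanate would be the stronger arrangement and that the step would cost energy. The forecaster inferred that the saddle point should look like the product, with the old bond to nitrogen expected to be largely gone and the new bond to oxygen expected to be fairly far on. The forecaster concluded that the transition state would be late.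

Now to the geometry of the optimised saddle point, starting with the new bond. The migrating carbon sits at a C5-O2 distance of 2.00 Å at the transition state, against a C5-O2 distance of 1.40 Å at the product end of the path. The blind forecast of 1.80 Å for C5-O2 at the transition state came out 0.20 Å too short. The old bond starts from a C5-N9 distance of 1.38 Å at the reactant end of the path, and the calculation finds a C5-N9 distance of 2.37 Å at the transition state. On this length, the forecast of 1.90 Å for C5-N9 came out 0.47 Å too short.

How far has each bond come in terms of bonding? A word on definitions is needed here: bond orders are Wiberg bond orders in the IAO basis and charges are IAO charges, at B3LYP-D3(BJ)/def2-SVP. The saddle point has C5-O2 with a bond order of 0.25 at the transition state and C5-N9 with a bond order of 0.15. In terms of progress, C5-O2 has covered 26% of the way to its product bond order, while C5-N9 has covered 89% of the way to its product bond order. Averaged over the pair, the two forming and breaking bonds have made 57% of their change in bond order on average. As for where that places the saddle point on the path: the blind forecast that the transition state would be late does not hold: this is a central transition state.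

What remains is the height of the climb. For the energy convention, barriers are counted from the minimum at the reactant end of the path; unless something else is named they are given in electronic energy, in the gas phase, at ωB97M-V/def2-TZVP//B3LYP-D3(BJ)/def2-SVP. The shift of C5 across the ring comes with a 96.0 kcal/mol barrier in electronic energy above the minimum at the reactant end of the path at ωB97M-V/def2-TZVP//B3LYP-D3(BJ)/def2-SVP in the gas phase. Set against that number, the blind forecast of 55.0 kcal/mol for the barrier in electronic energy above the minimum at the reactant end of the path at ωB97M-V/def2-TZVP//B3LYP-D3(BJ)/def2-SVP in the gas phase came out 41.0 kcal/mol too low.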